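How far along its path does the saddle point of the reaction `Cl[C:13]1=[CH:9][CH:10]=[CH:6][CH2:11][CH2:3]1.O=C1OC(=O)[CH:1]=[CH:4]1>>Cl[c:13]1[cH:9][cH:10][cH:6][cH:11][cH:3]1.O=C1OC(=O)[CH2:1][CH2:4]1` lie, and where does that place it among the steps of its class?

Two bonds have to be made, H11-C4 and H3-C1, and two have to be broken, H11-C11 and C3-H3. The hydrogen H11 leaves C11 and arrives at C4, and the hydrogen H3 leaves C3 and arrives at C1. The molecule that gives up both hydrogens is `ClC1=CC=CCC1`, a six-membered carbon ring with two drawn double bonds and one chlorine. The molecule that takes them up is `O=C1C=CC(=O)O1`, maleic anhydride, a five-membered ring of four carbons and one oxygen with one carbon-carbon double bond. The products are `Clc1ccccc1`, chlorobenzene, and `O=C1CCC(=O)O1`, succinic anhydride.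

The step drawn here, read from left to right, is a transfer of two hydrogens from a dihydroarene to an alkene, drawn as one step.

In the dihydroarene, the atoms that lose hydrogen are C11 and C3, two neighbouring ring carbons, each drawn with two hydrogens. Of these, H11 on C11 and H3 on C3 are the two that move. The chlorine sits on neither of them: it is bonded to C13, the ring neighbour of C3. The other ring neighbour of C11 is C6, a carbon with one hydrogen and part of the drawn double bond C10-C6. In the alkene, C1 and C4 are joined by the double bond, and each bears one hydrogen and one carbonyl group. The two carbonyl carbons are linked to each other through the ring oxygen. Both hydrogens arrive at the two ends of this one double bond, and C4-C1 drops to a single bond. In the product, C1 and C4 each carry two hydrogens. The six-membered ring changes in the same step: C11-C3, C11-C6, C3-C13 and C9-C10 each gain double-bond character. C13-C9 and C10-C6 are drawn double in the diene, and in the chlorobenzene all six ring bonds are drawn alike.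

Counted from the complex of the two partners, the energies are electronic, at B3LYP-D3(BJ)/def2-SVP in the gas phase; how far a bond has come is measured by the share made of its change in Wiberg bond order from end to end of the path.

28.7 kcal/mol up to the saddle point, -37.6 kcal/mol from end to end of the path.

At the saddle point H11-C4 measures 1.43 Å (bond order 0.39), H3-C1 measures 1.53 Å (bond order 0.32), H11-C11 measures 1.32 Å (bond order 0.51) and C3-H3 measures 1.26 Å (bond order 0.59).

On the mean the four forming and breaking bonds have come 40% of their way at the saddle point; the 33 steps of its class computed alike show a median of 40%, eight of ten between 39% and 41%: this step lies at that median.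

Halved at the median of their reaction energies, -39.0 kcal/mol, these steps show a median of 40% at the saddle points of the more downhill half and of 41% in the other half: within a point of each other: in this class the two halves do not part; this step is of the less downhill half.

Taken class by class, 154 classes computed alike: the classes' saddle points lie at a median of 26% in the third with the most downhill median reaction energies (-108.0 kcal/mol to -35.0 kcal/mol), 39% in the middle third, 51% in the third at the uphill end (-10.0 kcal/mol to +38.3 kcal/mol); this step's class, at -39.0 kcal/mol, belongs to the first third; for related steps textbooks know this direction, the more downhill the earlier the saddle point, as the Hammond postulate.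

Within one point of the median of this step's class: there lie eight of ten or more of its steps, and so much a next step of the class has to allow for. With the geometries unchanged, a better level, ωB97M-V/def2-TZVP, gives this step a barrier of 36.7 kcal/mol.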